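I start with the bonds in `Fc1ccc([C@@:4]23O[C@@H:8]([CH:7]=[CH:2]2)[C:3](C(F)(F)F)=[C:5]3C(F)(F)F)cc1>>Fc1ccc(-[c:4]2o[cH:8][c:3](C(F)(F)F)[c:5]2C(F)(F)F)cc1.[CH:2]#[CH:7]`. C4-C2 has to break. C8-C7 has to break. No bond forms between atoms that were apart.

Now I read the rest off the drawing. C4 carries the fluorinated benzene ring, C3 and C5 each carry a trifluoromethyl group, and an oxygen bridges C4 and C8. The six-membered carbon ring runs C4, C2, C7, C8, C3, C5. C2 and C7 leave as the alkyne `[CH:2]#[CH:7]`, and C7-C2 is drawn triple there. That leaves C4, C5, C3, C8 and the oxygen as a five-membered ring. In that ring C4-C5 rises to a double bond, C3-C8 rises to a double bond, and C5-C3 drops to a single bond. The ring belongs to `Fc1ccc(-c2occ(C(F)(F)F)c2C(F)(F)F)cc1`. As drawn, from left to right, this step is a retro-Diels-Alder loss of an alkyne from a 7-oxanorbornadiene to a furan.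

I fix the structures next. The saddle point and the minima on both sides were optimised at B3LYP-D3(BJ)/def2-SVP, and every other level here is a single point on those structures. What stands open? How high is the saddle point at each level? What separates the reactant from the two products? How far does each single point stand from the geometry's own level?

What follows is electronic energy at B3LYP-D3(BJ)/def2-SVP in the gas phase wherever nothing else is named, with each barrier counted from the reactant at its lowest located minimum. The calculation gives my starting figure, a barrier in electronic energy above the reactant at its lowest located minimum at B3LYP-D3(BJ)/def2-SVP in the gas phase that comes to 33.9 kcal/mol. I go to the single points now, and the first returns a barrier in electronic energy above the reactant at its lowest located minimum at M06-2X/6-311+G(d,p)//B3LYP-D3(BJ)/def2-SVP in the gas phase that comes to 35.8 kcal/mol. Then comes a barrier in electronic energy above the reactant at its lowest located minimum at PBE0-D3(BJ)/def2-SVP//B3LYP-D3(BJ)/def2-SVP in the gas phase that comes to 39.1 kcal/mol. The same structures also carry a barrier in electronic energy above the reactant at its lowest located minimum at PBE0-D3(BJ)/def2-TZVP//B3LYP-D3(BJ)/def2-SVP in the gas phase that comes to 38.4 kcal/mol. I turn to the last pair, which begins with a barrier in electronic energy above the reactant at its lowest located minimum at ωB97X-D/6-311+G(d,p)//B3LYP-D3(BJ)/def2-SVP in the gas phase that comes to 40.8 kcal/mol. It closes with a barrier in electronic energy above the reactant at its lowest located minimum at ωB97X-D/def2-TZVP//B3LYP-D3(BJ)/def2-SVP in the gas phase that comes to 40.3 kcal/mol.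

Now the other end of the path. I write down a reaction energy in electronic energy between the separate, relaxed molecules of the two sides at B3LYP-D3(BJ)/def2-SVP in the gas phase that comes to 11.7 kcal/mol. The first single point yields a reaction energy in electronic energy between the separate, relaxed molecules of the two sides at M06-2X/6-311+G(d,p)//B3LYP-D3(BJ)/def2-SVP in the gas phase that comes to 10.9 kcal/mol. Next stands a reaction energy in electronic energy between the separate, relaxed molecules of the two sides at PBE0-D3(BJ)/def2-SVP//B3LYP-D3(BJ)/def2-SVP in the gas phase that comes to 20.7 kcal/mol. After it I note a reaction energy in electronic energy between the separate, relaxed molecules of the two sides at PBE0-D3(BJ)/def2-TZVP//B3LYP-D3(BJ)/def2-SVP in the gas phase that comes to 17.0 kcal/mol. The last pair opens with a reaction energy in electronic energy between the separate, relaxed molecules of the two sides at ωB97X-D/6-311+G(d,p)//B3LYP-D3(BJ)/def2-SVP in the gas phase that comes to 14.5 kcal/mol. It ends with a reaction energy in electronic energy between the separate, relaxed molecules of the two sides at ωB97X-D/def2-TZVP//B3LYP-D3(BJ)/def2-SVP in the gas phase that comes to 12.6 kcal/mol.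

I return to the saddle point and set each single point against my starting figure, in the same order. For the first, in electronic energy in the gas phase, the change from B3LYP-D3(BJ)/def2-SVP to M06-2X/6-311+G(d,p)//B3LYP-D3(BJ)/def2-SVP raises the barrier, counted from the reactant at its lowest located minimum, by 1.9 kcal/mol. For the second, in electronic energy in the gas phase, the change from B3LYP-D3(BJ)/def2-SVP to PBE0-D3(BJ)/def2-SVP//B3LYP-D3(BJ)/def2-SVP raises the barrier, counted from the reactant at its lowest located minimum, by 5.2 kcal/mol. For the third, in electronic energy in the gas phase, the change from B3LYP-D3(BJ)/def2-SVP to PBE0-D3(BJ)/def2-TZVP//B3LYP-D3(BJ)/def2-SVP raises the barrier, counted from the reactant at its lowest located minimum, by 4.5 kcal/mol. For the fourth, in electronic energy in the gas phase, the change from B3LYP-D3(BJ)/def2-SVP to ωB97X-D/6-311+G(d,p)//B3LYP-D3(BJ)/def2-SVP raises the barrier, counted from the reactant at its lowest located minimum, by 6.9 kcal/mol. For the fifth, in electronic energy in the gas phase, the change from B3LYP-D3(BJ)/def2-SVP to ωB97X-D/def2-TZVP//B3LYP-D3(BJ)/def2-SVP raises the barrier, counted from the reactant at its lowest located minimum, by 6.4 kcal/mol.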